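What barrier does the step `O=[S:1]1(=O)[CH2:2][CH:10]=[CH:3][C:7](C2CCC2)=[CH:6][CH2:8]1>>O=[S:1]=O.C1CC(/[C:7](=[CH:3]/[CH:10]=[CH2:2])[CH:6]=[CH2:8])C1` have, where does it stand among the steps of its class, and what allowance belongs to a next step of that class?

C2-S1 and C8-S1 have to be broken, and no bond has to be made between atoms that were apart. As drawn, from left to right, this step is a cheletropic loss of sulfur dioxide from a 2,7-dihydrothiepine 1,1-dioxide to a hexa-1,3,5-triene whose middle double bond is cis along the chain. The reactant is a seven-membered ring of S1, C2, C10, C3, C7, C6 and C8. S1 carries two oxygen atoms and is bonded to the methylene carbons C2 and C8. The ring double bonds lie between C10 and C3 and between C7 and C6. C7 bears a cyclobutyl group, while C3, C6 and C10 each bear one hydrogen. In the open chain, C2-C10 rises to a double bond, C3-C7 rises to a double bond and C6-C8 rises to a double bond. C10-C3 drops to a single bond and C7-C6 drops to a single bond. C2 and C8 are now the methylene ends of the triene, and S1 departs as sulfur dioxide, bonded to its two oxygen atoms alone.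

The geometries come from B3LYP-D3(BJ)/def2-SVP; the barriers, electronic energies in the gas phase, count from the reactant at its lowest located minimum. Between B3LYP-D3(BJ)/def2-SVP and ωB97M-V/def2-TZVP this step's barrier moves by +17.2 kcal/mol: from 21.4 kcal/mol to 38.6 kcal/mol. Its class, 109 steps computed alike, has a median of +16.9 kcal/mol for that change, with eight of ten from +16.1 kcal/mol to +17.3 kcal/mol: this step lies inside that span. The barrier at ωB97M-V/def2-TZVP of a next step computed alike is estimated by its barrier at B3LYP-D3(BJ)/def2-SVP with the class's median added, give or take 0.8 kcal/mol: of the steps counted, eight of ten or more bear that out. Taken as it is, this step's barrier at B3LYP-D3(BJ)/def2-SVP misses the one at ωB97M-V/def2-TZVP by 17.2 kcal/mol; the sum with the median, 38.3 kcal/mol, is 0.3 kcal/mol off, within the allowance. This step belongs to the 109 steps counted.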